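`Cl[C:1]#[N+:4][O-:6].O=C(C1CC1)[CH:9]=[CH2:3]`

Which bonds have to be made and which have to give up a bond's worth of order, with C1-C9 and O6-C3 the two to be made, in `Cl[C:1]#[N+:4][O-:6].O=C(C1CC1)[CH:9]=[CH2:3]>>O=C(C1CC1)[C@@H:9]1[C:1](Cl)=[N:4][O:6][CH2:3]1`?

The step drawn here, read from left to right, is a 1,3-dipolar cycloaddition of a nitrile oxide to an alkene.

What are the two molecules on the left? `[O-:6][N+:4]#[C:1]Cl` is the nitrile oxide: C1 carries a chlorine atom and a triple bond to N4, and N4 carries O6. N4 has a formal positive charge and O6 a formal negative charge. `[CH2:3]=[CH:9]C(=O)C1CC1` is the alkene, and also a ketone. Its carbonyl carbon bears a cyclopropyl ring and C9, and a double bond joins C9 to C3, a methylene end.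

Which bonds are new on the right? C1-C9 forms and O6-C3 forms. The chlorine-bearing carbon of the nitrile oxide thus joins the alkene carbon that holds the carbonyl group, and the oxygen joins the methylene end.

Which bonds are gone? C1-N4 drops to a double bond, and C9-C3 drops to a single bond. Each of these atom pairs stays bonded on the right.

What stands on the right? `O=C(C1CC1)[C@H:9]1[CH2:3][O:6][N:4]=[C:1]1Cl` is a single neutral molecule, with no formal charges, and it holds a five-membered ring of C9, C1, N4, O6 and C3. C9 is drawn as a stereocentre.

Everything here is at B3LYP-D3(BJ)/def2-SVP in the gas phase, the geometries and harmonic frequencies too; a reaction energy here is the product side's energy less the reactant side's, taken between the separate, relaxed molecules of the two sides; the class is one in which two molecules become one; free energies are for ideal gases at 298.15 K, each species at 1 atm. A correction of +17.9 kcal/mol leads from this step's reaction energy of -51.7 kcal/mol in electronic energy to -33.8 kcal/mol in free energy. +15.5 kcal/mol is the entropy term by itself: two freely moving molecules have become one, which trades translation and rotation for vibration; beside the entropy term stands +2.4 kcal/mol of zero-point energy and thermal enthalpy. Class aside, over 22,021 computed steps in which two molecules become one, none larger than 28 non-hydrogen atoms, the median correction is +18.1 kcal/mol, four in five from +16.1 kcal/mol to +19.7 kcal/mol; for a similar step of a class not counted here: add 18.1 kcal/mol to its electronic reaction energy; margin 2.0 kcal/mol. That margin comes from the classes counted, most of them cycloadditions, and does not hold for every class: many steps that join two molecules add only about 15 kcal/mol. Among 1,539 counted steps of this class the median correction is +17.3 kcal/mol; +15.4 kcal/mol to +18.5 kcal/mol holds four in five; this step's own correction lies inside that range. To estimate the reaction energy in free energy of a further step of this class, add 17.3 kcal/mol to its electronic reaction energy and allow 1.9 kcal/mol, as far as that range reaches from the median; the two margins come from how far the corrections scatter; the error of the level itself is in neither. Here the rule by the count of molecules yields -33.6 kcal/mol and the calculation -33.8 kcal/mol: a gap of 0.2 kcal/mol, inside that rule's margin of 2.0 kcal/mol. The class's rule on this step: -51.7 kcal/mol plus 17.3 kcal/mol gives -34.4 kcal/mol, 0.6 kcal/mol from the computed -33.8 kcal/mol, inside the class's margin of 1.9 kcal/mol; of the two the rule by the count of molecules lands nearer.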